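All the forecaster could see were the two structures, the bonds that change, the level and the medium; it could see no energy, no length and no charge from the calculation. The step as drawn is `CC[N+:2](=[CH2:5])[O-:7].Fc1c(F)c(F)c([C:9]#[CH:1])c(F)c1F>>CC[N:2]1[CH2:5][C:9](c2c(F)c(F)c(F)c(F)c2F)=[CH:1][O:7]1`. As drawn, from left to right, this step is a 1,3-dipolar cycloaddition of a nitrone to an alkyne. Partner A is `[CH2:5]=[N+:2]([O-:7])CC`, which bears N2, C5 and O7, and partner B is `[CH:1]#[C:9]c1c(F)c(F)c(F)c(F)c1F`, which bears C1 and C9.

Reading the drawing the way one reads any scheme at the desk, partner A has an ethyl group on N2, and N2 carries a formal positive charge. N2 is double-bonded to the methylene carbon C5 and single-bonded to O7, which carries a formal negative charge. Partner B ends in a triple bond: C1 bears the hydrogen, and C9 bears a pentafluorophenyl ring. Two bonds form, C5-C9 and O7-C1, and a five-membered ring closes through N2, C5, C9, C1 and O7. C5-N2 drops to a single bond. The triple bond between C9 and C1 ends as the double bond of the new ring, with the aryl group on C9 and the hydrogen on C1.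

The forecaster reasoned that the pentafluorophenyl ring on C9 would polarise the triple bond and make the terminal carbon C1 the electrophilic site. It expected the oxygen end of the dipole to pair with C1, and it expected the methylene end to take C9. It expected O7-C1 to be the shorter of the two forming bonds at the transition state, while C5-C9 should stay the longer one. The forecaster argued that the electron-poor ring would improve the orbital match with the oxygen end and ease the climb. It thought the bare methylene carbon would keep the cost down, and it reasoned that counting from the preformed complex would add a little to the climb. The forecaster concluded that the transition state should sit at a central position on the path, with the forming bonds still long and a strongly exothermic ring closure ahead.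

Turning to the calculation, the path runs in one stage, and the saddle point carries a single imaginary frequency of 413i cm-1. Of the stretching of the two forming bonds in the imaginary mode, C5-C9 makes up 59%.

Now the two forming bonds, one at a time. The optimised structure has C5-C9 measuring 2.28 Å at the transition state. The forecast of 2.30 Å for C5-C9 turned out 0.02 Å too long, which counts as a hit. For the carbon-oxygen contact, the same structure has O7-C1 measuring 1.95 Å. The forecast of 2.10 Å for O7-C1 turned out 0.15 Å too long, which counts as a hit. The product ring has C5-C9 measuring 1.52 Å at the product end of the path and O7-C1 measuring 1.34 Å.

How much does it cost to reach that saddle point? On the energies, unless the sentence names something else, read every energy as electronic energy at ωB97M-V/def2-TZVP on geometries from B3LYP-D3(BJ)/def2-SVP in the gas phase and every barrier as measured from the complex of the two partners. Bending each partner into its shape at the saddle point has a price, and the two bent partners then interact. The 10.9 kcal/mol of electronic energy to distort partner A, the 11.6 kcal/mol of electronic energy to distort partner B and the electronic interaction energy of -16.7 kcal/mol between them add up to the barrier of 5.8 kcal/mol in electronic energy above the separated molecules at B3LYP-D3(BJ)/def2-SVP in the gas phase. The main figure for the step comes to a barrier of 16.5 kcal/mol above the complex of the two partners, in electronic energy at ωB97M-V/def2-TZVP//B3LYP-D3(BJ)/def2-SVP in the gas phase. The blind forecast of 16.0 kcal/mol for the barrier in electronic energy above the complex of the two partners at ωB97M-V/def2-TZVP//B3LYP-D3(BJ)/def2-SVP in the gas phase turned out 0.5 kcal/mol too low, which counts as a hit. Across the whole step the calculation has a reaction energy that comes to -46.5 kcal/mol between the minima at the two ends of the path, in electronic energy at ωB97M-V/def2-TZVP//B3LYP-D3(BJ)/def2-SVP in the gas phase.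

What remains is the look of the saddle point itself. Bond orders are Wiberg bond orders in the IAO basis and charges are IAO charges, at B3LYP-D3(BJ)/def2-SVP. The bond order of O7-C1 at the transition state, 0.41, is larger than that of C5-C9, 0.30. The bonds already present in the partners show a bond order of 1.44 for C5-N2 at the transition state, a bond order of 2.40 for C9-C1 and a bond order of 1.20 for N2-O7. Charge has moved between the molecules as well: partner A has given up 0.11 e of charge at the transition state, and partner B has taken up 0.11 e of charge at the transition state. At the atoms of the carbon-oxygen contact, the calculation pairs O7 with a charge of -0.50 e at the reactant end of the path with O7 with a charge of -0.40 e at the transition state. On the alkyne side it pairs C1 with a charge of -0.15 e at the reactant end of the path with C1 with a charge of -0.09 e at the transition state.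

How far along do the forming bonds stand? C5-C9 has made 29% of its change in bond order, and O7-C1 has made 35% of its change in bond order. The two forming bonds have made 32% of their change in bond order on average. The blind forecast that the transition state would be central does not hold: the transition state is early.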